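Start with what the forecaster could see, and what was hidden. On view were the drawn structures, the list of bonds that change, the method and the medium. Hidden was every computed number. You are in the same position for a moment, so look at the reactant, `C[C:6]1(C)[O:9][C:3](=O)[C:7]1(C)C`. It is a ring of four atoms as drawn: C6, O9, C3 and C7. C6 and C7 each carry two methyl groups, and C3 carries the carbonyl oxygen. The products are `C[C:6](C)=[C:7](C)C` and `O=[C:3]=[O:9]`. Two ring bonds have to go: C7-C3 breaks and C6-O9 breaks. The atoms C6 and C7 stay joined and end up in the alkene, while C3 and O9 leave with the carbon dioxide.

How did the reasoning run from there? The forecaster reasoned that stretching C6-O9 would put partial positive charge on a carbon bearing two methyl groups. It reasoned that the methyl groups would stabilise that charge, and that the negative charge on the departing O9 would spread over both oxygens of the carboxylate-like fragment. The carbon-oxygen bond was therefore expected to be stretched a long way at the saddle point. The forecaster thought that C7-C3 would be lengthened only a little, since cutting it while C6-O9 was still there would leave acyl anion character with nothing to stabilise it. For the barrier, the forecaster argued that bond breaking would run on before the new pi bonds pay anything back, and it reasoned that the four alkyl groups and the opening of the ring would pull the height down again. With one bond expected to be stretched a long way and the other hardly at all, the forecaster judged that the transition state would be central.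

Now the calculation, and geometry comes before energy. Where does the carbon-carbon bond begin? The optimised path has C7-C3 at 1.53 Å at the reactant end of the path, and the saddle point has C7-C3 at 1.76 Å at the transition state. The forecast of 1.85 Å for C7-C3 was 0.09 Å too long, which counts as a hit. And the carbon-oxygen bond? It starts with C6-O9 at 1.48 Å at the reactant end of the path and reaches the saddle point with C6-O9 at 2.21 Å at the transition state. For this second length, the forecast of 2.15 Å for C6-O9 was 0.06 Å too short, which counts as a hit.

How high is the climb? A convention is needed here: unless something else is named, an energy here is an electronic energy at ωB97M-V/def2-TZVP on geometries from B3LYP-D3(BJ)/def2-SVP in the gas phase, and a barrier is counted from the minimum at the reactant end of the path. The computed path shows a 38.5 kcal/mol barrier in electronic energy above the minimum at the reactant end of the path at ωB97M-V/def2-TZVP//B3LYP-D3(BJ)/def2-SVP in the gas phase. On the height, then: the blind forecast of 34.0 kcal/mol for the barrier in electronic energy above the minimum at the reactant end of the path at ωB97M-V/def2-TZVP//B3LYP-D3(BJ)/def2-SVP in the gas phase was 4.5 kcal/mol too low.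

What remains is how far along the path the saddle point lies. One note on terms: bond orders are Wiberg bond orders in the IAO basis and charges are IAO charges, at B3LYP-D3(BJ)/def2-SVP. Bond by bond, C7-C3 stands at 37% of its change in bond order at the transition state, and C6-O9 stands at 82% of its change in bond order. On average the two breaking bonds stand at 60% of their change in bond order. The blind forecast that the transition state would be central holds: the transition state is central.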